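Let us start at the reactant end, with everything still bonded as drawn. On the board we have `[H]/N=[C:7](C)\[C:6](O)=[C:1](\C)[OH:5]`. C7 is the imine carbon; it carries a methyl group and is joined to C6. C6 bears a hydroxyl group and is double-bonded to C1. C1 carries a methyl group and the hydroxyl oxygen O5. So the chain of interest runs C7, C6, C1, O5, and these four atoms are the ones that react.

Now the product side: `C[C:1]#[C:6]O` and `[H]/N=[C:7](/C)[OH:5]`. We read off what has to happen. O5, with its hydrogen, ends up on the imine carbon, so C7-O5 forms. The bond that held O5 to the alkene carbon, C1-O5, breaks. The link between the imine carbon and the alkene, C6-C7, breaks as well, and that is what splits the molecule in two. What remains between C6 and C1 is drawn as a triple bond in the alkynol fragment. At the saddle point the reacting atoms form a ring of four atoms.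

That leaves us with a handful of questions. How high is the climb? Where on the path does the transition state lie? Do the three bonds change together, or one after the other? And does the path run through in a single sweep?

Two conventions, so that we all mean the same thing: the charges are IAO charges and the bond orders are of Wiberg's kind, in the IAO basis. And for the energies, the level is B3LYP-D3(BJ)/def2-SVP in the gas phase and the energies are given in electronic energy, unless something else is named; a barrier is counted from the minimum at the reactant end of the path.

We walk along the path and stop at a point where there is the distance from O5 to C7 to look at, beside the two bonds that are to be given up: 25% into the stretch of the path in which the bonds change, the electronic energy at B3LYP-D3(BJ)/def2-SVP in the gas phase stands at 28.2 kcal/mol above the minimum at the reactant end of the path; C7-O5 is 2.19 Å long (bond order 0.06), C6-C7 is 1.49 Å long (0.96), C1-O5 is 1.42 Å long (0.96).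

What we want next is the top. For the height of the climb the calculation gives a barrier in electronic energy above the minimum at the reactant end of the path at B3LYP-D3(BJ)/def2-SVP in the gas phase that comes to 88.7 kcal/mol. With the same geometry, the second method yields a barrier in electronic energy above the minimum at the reactant end of the path at ωB97M-V/def2-TZVP//B3LYP-D3(BJ)/def2-SVP in the gas phase that comes to 90.1 kcal/mol. As to its place, the transition state lies at 61% of the stretch of the path in which the bonds change.

Now the sequence. We take the two bonds at O5 as a pair: along the path C1-O5 and C7-O5 change together. Then we set the carbon-carbon bond against the new carbon-oxygen bond, and here along the path C6-C7 lags behind C7-O5. The same question can be asked right at the saddle point, where C1-O5 is further along than C6-C7 at the transition state. As for the overall form, the path runs in one stage.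

Finally we go to the product end, and look at how the two fragments stand to each other and at where the energy has arrived: 99% into the stretch of the path in which the bonds change, the electronic energy at B3LYP-D3(BJ)/def2-SVP in the gas phase stands at 48.8 kcal/mol above the minimum at the reactant end of the path; C7-O5 is 1.38 Å long (bond order 1.00), C6-C7 is 2.35 Å long (0.07), C1-O5 is 2.57 Å long (0.00).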